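The bonds in play in `COC(OC)/C(C)=[C:6]1/[CH2:1][C:5](=O)[O:8]1>>COC(OC)C(C)=[C:6]=[O:8].O=[C:5]=[CH2:1]` are C1-C6 and C5-O8: both break, and no new bond forms between atoms that were apart. Start with the ring on the left. It has four atoms, C1, C5, O8 and C6. C1 is the methylene carbon, and C5 carries the carbonyl oxygen. C6 carries the double bond out to the carbon that holds the methyl and dimethoxymethyl groups. Cut the ring across and two ring bonds remain. C1-C5 gains double-bond character, and that pair leaves with the carbonyl oxygen as the small ketene. O8-C6 rises to a double bond, and that pair leaves as the substituted ketene. The methyl group and both methoxy groups are untouched on the way.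

The step drawn here, read from left to right, is a [2+2] cycloreversion of a 4-alkylidene beta-lactone to two ketenes.

As a synthetic chemist I have three plain questions. How high is the saddle point between the ring and the two ketenes? What does the full change cost? And what do those two answers come to at another level, with another basis set and then another functional? I want the level written beside each number.

The saddle point and the minima on both sides were optimised at B3LYP-D3(BJ)/def2-SVP, and each other level here is a single-point energy on those structures. What follows is electronic energy at B3LYP-D3(BJ)/def2-SVP in the gas phase wherever nothing else is named, with each barrier counted from the reactant at its lowest located minimum.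

The ring and the saddle point are separated by a barrier of 51.5 kcal/mol in electronic energy above the reactant at its lowest located minimum at B3LYP-D3(BJ)/def2-SVP in the gas phase. The full change from ring to two ketenes comes out with a 30.3 kcal/mol reaction energy in electronic energy between the separate, relaxed molecules of the two sides at B3LYP-D3(BJ)/def2-SVP in the gas phase.

Now the basis set changes while the functional stays. The step carries a barrier of 51.8 kcal/mol in electronic energy above the reactant at its lowest located minimum at B3LYP-D3(BJ)/6-31G(d)//B3LYP-D3(BJ)/def2-SVP in the gas phase. For the full change, the calculation has a 32.2 kcal/mol reaction energy in electronic energy between the separate, relaxed molecules of the two sides at B3LYP-D3(BJ)/6-31G(d)//B3LYP-D3(BJ)/def2-SVP in the gas phase. In electronic energy in the gas phase, the change from B3LYP-D3(BJ)/def2-SVP to B3LYP-D3(BJ)/6-31G(d)//B3LYP-D3(BJ)/def2-SVP moves the barrier, counted from the reactant at its lowest located minimum, by 0.3 kcal/mol, which counts as about the same.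

Next the basis set of that last level stays and the functional changes. Here the step carries a barrier of 57.3 kcal/mol in electronic energy above the reactant at its lowest located minimum at M06-2X/6-31G(d)//B3LYP-D3(BJ)/def2-SVP in the gas phase. The full change from ring to ketenes comes out with a 35.9 kcal/mol reaction energy in electronic energy between the separate, relaxed molecules of the two sides at M06-2X/6-31G(d)//B3LYP-D3(BJ)/def2-SVP in the gas phase. In electronic energy in the gas phase, the change from B3LYP-D3(BJ)/def2-SVP to M06-2X/6-31G(d)//B3LYP-D3(BJ)/def2-SVP raises the barrier, counted from the reactant at its lowest located minimum, by 5.8 kcal/mol.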